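`C[C:7]1=[CH:4][CH:5]=[C:10](c2ccccc2F)[CH2:9][S:1](=O)(=O)[CH2:8]1>>C[C:7](/[CH:4]=[CH:5]\[C:10](c1ccccc1F)=[CH2:9])=[CH2:8].O=[S:1]=O`

`C[C:7]1=[CH:4][CH:5]=[C:10](c2cc(F)cc(F)c2)[CH2:9][S:1](=O)(=O)[CH2:8]1>>C[C:7](/[CH:4]=[CH:5]\[C:10](c1cc(F)cc(F)c1)=[CH2:9])=[CH2:8].O=[S:1]=O`

One class holds both reactions shown: taken from left to right as drawn, either one is a cheletropic loss of sulfur dioxide from a 2,7-dihydrothiepine 1,1-dioxide to a hexa-1,3,5-triene whose middle double bond is cis along the chain.

The two reactions differ in a single group, the aryl substituent on C10: a 2-fluorophenyl group in the 2-fluorophenyl member, a 3,5-difluorophenyl group in the 3,5-difluorophenyl member. On the left-hand side of each reaction stands one molecule, a seven-membered ring of S1, C8, C7, C4, C5, C10 and C9, with the sulfonyl sulfur S1 bonded to C8 and C9 and with double bonds at C4-C7 and C10-C5. On the right-hand side stand two molecules: sulfur dioxide, which holds S1 and its two oxygens, and an open triene chain of C8, C7, C4, C5, C10 and C9. In both members C9-S1 and C8-S1 break. C9-C10, C5-C4 and C7-C8 each rise to a double bond, and C10-C5 and C4-C7 each drop to a single bond. On the left-hand side the aryl group sits on C10, an atom of the double bond C10-C5 and the ring neighbour of C9, which carries a bond to S1. On the right-hand side it sits on the same atom, now an inner carbon of the triene, bonded to C5 and to the methylene end C9. The fluorine atoms lie further off, on the aryl ring: the 2-fluorophenyl member has one, on the position next to the carbon attached to C10; the 3,5-difluorophenyl member has two, on the two meta positions.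

A reaction energy is, for both members, the difference between the separate, relaxed molecules of the two sides, left-hand side subtracted from right-hand side; the structures of reactants and products were optimised once, at B3LYP-D3(BJ)/def2-SVP, and both levels use them; reaction energies are ranked with their signs, the more negative being the lower, and not ranked at 1.0 kcal/mol or less apart; neither the kind of energy nor the medium changes: each number is an electronic reaction energy in the gas phase.

For the reaction energy at B3LYP/def2-SVP the calculation returns 13.8 kcal/mol for the 2-fluorophenyl member and 12.8 kcal/mol for the 3,5-difluorophenyl member; the two differ by 1.0 kcal/mol: too close to call.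

At B3LYP-D3(BJ)/def2-SVP the 2-fluorophenyl member shows a reaction energy of 21.0 kcal/mol, the 3,5-difluorophenyl member one of 22.1 kcal/mol: a difference of 1.1 kcal/mol, and the 2-fluorophenyl member lies lower.

Subtracting the 2-fluorophenyl member's reaction energy from the 3,5-difluorophenyl member's gives the energy of a formal exchange: the 3,5-difluorophenyl member's reaction forwards, the 2-fluorophenyl member's backwards.

Between B3LYP/def2-SVP and B3LYP-D3(BJ)/def2-SVP the shifts in reaction energy are +7.2 kcal/mol for the 2-fluorophenyl member, +9.3 kcal/mol for the 3,5-difluorophenyl member; the difference reads -1.0 kcal/mol at B3LYP/def2-SVP and +1.1 kcal/mol at B3LYP-D3(BJ)/def2-SVP and so changes by 2.1 kcal/mol.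

Within the class (128 counted pairs from 92 reactions), the median shift of a reaction energy is 8.8 kcal/mol in size, the median change of a difference 0.2 kcal/mol; eight in ten differences change by 0.6 kcal/mol or less; 82 pairs can be ranked at B3LYP/def2-SVP, and at B3LYP-D3(BJ)/def2-SVP the ranking is unchanged in 75, reversed in none and lost, as too close, in 7; this pair is one of the pairs counted for the class.

Given a further pair from this class, no correction is applied: the difference at B3LYP/def2-SVP is taken over at B3LYP-D3(BJ)/def2-SVP, and eight times out of ten that misses by 0.6 kcal/mol or less; the ranking is kept in 75 of 82 ranked pairs; one reaction energy alone shifts by 8.8 kcal/mol in the median, at least double the 0.2 kcal/mol of a difference; agreement between the two settings is counted; the accuracy of either level is a separate matter.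

In this pair the difference changes by 2.1 kcal/mol, outside the rule's 0.6 kcal/mol; the call is too close at B3LYP/def2-SVP; at B3LYP-D3(BJ)/def2-SVP the lower reaction energy belongs to the 2-fluorophenyl member.

How often such an estimate holds was counted on some computed cases of the class; for further cases it may hold less often.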